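Look at the groups around the reacting atoms in `COC(=O)[C@H]1[C@H](C(F)(F)F)[C@@H:2]2[N:7]=[N:5][C@@:9]1(C)[N:8]=[N:6]2>>COC(=O)[C@H]1[C@H](C(F)(F)F)[CH:2]=[N:7][N:5]=[C:9]1C.[N:6]#[N:8]`. Which atoms are those? The two bridgehead carbons, C2 and C9, and the four nitrogens N5, N6, N7 and N8 between them. What does C9 carry? A methyl group, and the carbon beside it in the ring carries the ester group, a methyl ester. What does C2 carry? A single hydrogen, and the carbon beside it carries the trifluoromethyl group. Those two substituted carbons are bonded to each other. Neither has a label, and each keeps its group and its hydrogen from left to right.

The step drawn here, read from left to right, is a retro-Diels-Alder loss of dinitrogen from the bicyclic adduct of an azine and an alkene.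

Now read the reactant from bridgehead to bridgehead. How many bridges join C2 to C9? Three, each of two atoms. One is the pair N7 and N5, joined by a double bond, with N7 on C2 and N5 on C9. One is the pair N6 and N8, also joined by a double bond, with N6 on C2 and N8 on C9. The third is the pair of carbons with the ester group and the trifluoromethyl group.

Which bridge leaves? The pair N6 and N8, the two atoms of the dinitrogen on the right. What must happen to set it free? Two bonds must break. C9-N8 breaks at the carbon with the methyl group, and N6-C2 breaks at the carbon with the hydrogen. No other pair of atoms comes apart, and no new pair is joined.

What becomes of the bonds that stay? In the departing pair, N8-N6 rises to a triple bond. In the ring that remains, C9-N5 rises to a double bond, C2-N7 rises to a double bond, and N7-N5 drops to a single bond.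

Walk around the product now: C9, N5, N7, C2, the carbon with the trifluoromethyl group, the carbon with the ester group, and back to C9. That is a six-membered ring of four carbons and two adjacent nitrogens. The methyl group stays on C9, and the hydrogen stays on C2.

At B3LYP-D3(BJ)/def2-SVP in the gas phase: electronic energies, counted from the minimum at the reactant end of the path; a bond's progress is the share made of its change in Wiberg bond order between the path's two ends. 8.8 kcal/mol up to the saddle point, -37.4 kcal/mol from end to end of the path. The saddle point in numbers: C9-N8 1.82 Å (bond order 0.55) and N6-C2 1.79 Å (bond order 0.58). 41%: so far, on the mean, the two breaking bonds have come at the saddle point; over 376 steps of the class, computed alike, the median is 39%, and the middle eight tenths run from 36% to 42%: this step lies at the upper edge of that span, within a point of its end. Cut in two at their median reaction energy, -35.3 kcal/mol, these steps stand so: the more downhill half has its saddle points at a median of 38%, the other half at 39%: within a point of each other: in this class the two halves do not part; this step is of the more downhill half. Three classes computed alike, in the order of their median reaction energies, each with that median and with the median of how far the bonds have come at its saddle points: this step's own class, 376 steps: -35.3 kcal/mol, 39%; 37 steps of the kind a [2+2] cycloaddition of two ketenes to a cyclobutane-1,3-dione: -27.5 kcal/mol, 39%; 125 steps of the kind a retro-Diels-Alder loss of an alkene from a bicyclooctadiene to an arene: -4.9 kcal/mol, 51%. Eight of ten or more of the steps of this step's class keep within 3 points of its median; allow for as much on a next step of the class.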